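`C[Se][C@H]1C[C@:9]2(C)[N:2]=[CH:6][C@H:8]1[N:4]=[N:5]2>>C[Se][C@H]1C[C:9](C)=[N:2][CH:6]=[CH:8]1.[N:4]#[N:5]`

`C[C@@:9]12CC[C@@H:8]([CH:6]=[N:2]1)[N:4]=[N:5]2>>C[C:9]1=[N:2][CH:6]=[CH:8]CC1.[N:4]#[N:5]`

The pair shown is made of two reactions of a single class: each time, from left to right as drawn, a retro-Diels-Alder loss of dinitrogen from the bridged adduct of an azine and an alkene or allene.

Both the methylseleno member and the hydrogen member have the same bridged core on the left-hand side: a six-membered ring of five carbons and N2, with C9 and C8 at opposite ring positions, spanned by a bridge of two nitrogens, N4 and N5, joined by a double bond. C9 carries a methyl group, and N2 is double-bonded to C6. The right-hand side of each member holds two molecules: dinitrogen, made of N4 and N5, and the six-membered ring, now unbridged. C9-N5 and N4-C8 break. N4-N5 is a triple bond on the right-hand side. Within the ring, C9-N2 rises to a double bond, C6-N2 drops to a single bond, and C8-C6 rises to a double bond. The one change between the members is on the ring carbon bonded to C8. In the methylseleno member, that carbon bears the methylseleno group, attached through selenium; in the hydrogen member, it bears a hydrogen in its place. On both sides of each reaction, this position is next to C8, and one methylene carbon lies between it and C9.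

Two reaction energies within 1.0 kcal/mol of each other are too close to call; otherwise the more negative one is named as the lower; the level B3LYP-D3(BJ)/def2-SVP and the gas phase are common to the four reaction energies; the structures of reactants and products were optimised once, at B3LYP-D3(BJ)/def2-SVP, and their harmonic frequencies come from that level too; both reaction energies are defined alike: the difference between the separate, relaxed molecules of the two sides, with the left-hand side subtracted; free energy is meant at 298.15 K, with each molecule as an ideal gas at 1 atm; two product molecules have more free motion than the one reactant had, and only the free energy counts that gain of entropy.

In electronic energy the methylseleno member shows a reaction energy of -35.9 kcal/mol, the hydrogen member one of -31.6 kcal/mol; the methylseleno member's reaction energy is the lower of the two, by 4.3 kcal/mol.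

The methylseleno member has a reaction energy of -51.1 kcal/mol in free energy, the hydrogen member one of -46.9 kcal/mol: the methylseleno member is lower in reaction energy by 4.2 kcal/mol.

On paper, the hydrogen member's reaction forwards and the methylseleno member's backwards add up to an exchange, whose energy is the hydrogen member's reaction energy less the methylseleno member's.

From electronic energy to free energy, -15.2 kcal/mol is the shift of the methylseleno member's reaction energy and -15.3 kcal/mol that of the hydrogen member's; with its sign, the difference is +4.3 kcal/mol before and +4.2 kcal/mol after the change, 0.1 kcal/mol apart.

The count for this class covers 416 pairs built from 385 reactions: 0.2 kcal/mol is the median size of a difference's change, 15.3 kcal/mol that of a reaction energy's shift; in eight pairs out of ten the change is 0.4 kcal/mol or less; a lower member is named in electronic energy in 191 pairs; in free energy that member stays lower in 174, gives way in none, and the call is too close in 17; the pairs counted for the class include this pair.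

Looking ahead to the next pair of this class, the difference in electronic energy is kept as the estimate in free energy, with 0.4 kcal/mol either way covering eight cases out of ten; the lower member stays the lower in 174 of 191 pairs that can be ranked; one reaction energy alone shifts by 15.3 kcal/mol in the median, at least double the 0.2 kcal/mol of a difference; the accuracy of the harmonic treatment is not what these counts test.

In this pair the difference changes by 0.1 kcal/mol, within the rule's 0.4 kcal/mol; the ranking is the same both times: the methylseleno member lies lower in electronic energy and in free energy.

How often such an estimate holds was counted on some computed cases of the class; for further cases it may hold less often.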